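Which bonds have to be made and broken in `CC(=O)[C:8]#[N+:6][S-:9].C/[N:7]=[CH:3]/CCC#N>>CC(=O)[C:8]1=[N:6][S:9][C@H:3](CCC#N)[N:7]1C`? C8-N7 and S9-C3 have to be made. As drawn, from left to right, this step is a 1,3-dipolar cycloaddition of a nitrile sulfide to an imine. The nitrile sulfide `CC(=O)[C:8]#[N+:6][S-:9]` is built on a chain of three atoms, C8, N6 and S9. C8 is triple-bonded to N6 and bears an acetyl group; N6 carries a formal positive charge, and S9, the end atom of the chain, carries a formal negative charge. The imine `C/[N:7]=[CH:3]/CCC#N` has its double bond between N7 and C3. N7 bears a methyl group, and C3 bears one hydrogen and a two-carbon chain that ends in a cyano group. The product `CC(=O)[C:8]1=[N:6][S:9][C@H:3](CCC#N)[N:7]1C` is a neutral five-membered ring made up of C8, N6, S9, C3 and N7. The new bond C8-N7 joins the carbon end of the nitrile sulfide to the imine nitrogen, and the new bond S9-C3 joins its sulfur end to the imine carbon. No bond breaks outright: C8-N6 drops to a double bond, and N7-C3 drops to a single bond. C3 is now a stereocentre, bonded to S9, N7, its hydrogen and the chain, and the product is drawn with one configuration there. S9 now has two single bonds, one to N6 and one to C3. Electronic energies in the gas phase are used throughout; reaction energies are differences between the separate, relaxed molecules of the two sides; one set of geometries, optimised at B3LYP-D3(BJ)/def2-SVP, serves both levels. This step's reaction energy is -46.3 kcal/mol at B3LYP-D3(BJ)/def2-SVP and -51.7 kcal/mol at ωB97M-V/def2-TZVP: a shift of -5.4 kcal/mol. For this class (69 counted steps), the median shift is -5.4 kcal/mol, with eight of ten between -6.8 kcal/mol and -4.4 kcal/mol; among those counted, this step lies inside that span. With a further step of this class in hand, its reaction energy at B3LYP-D3(BJ)/def2-SVP less 5.4 kcal/mol stands for the one at ωB97M-V/def2-TZVP, usually to within 1.4 kcal/mol, that span's farthest reach from its median; the margin tells how well the one level can stand in for the other in this class, not how accurate either is. Worked on this step, -46.3 kcal/mol less 5.4 kcal/mol makes -51.7 kcal/mol: the value at ωB97M-V/def2-TZVP, to the tenth.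

How often such an estimate holds was counted on some computed cases of the class; for further cases it may hold less often.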